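Which bonds have to be made and broken in `[CH3:9][OH:4].CCC[N:6]=[C:8](C)C>>[CH2:9]=[O:4].CCC[NH:6][CH:8](C)C`, and how high is the barrier of this step? As drawn, from left to right, this step is an uncatalysed transfer of two hydrogens from an alcohol to an imine.

Let us take the bonds one pair at a time. The bonds to make are H9-C8 and H4-N6, and these are the new bonds of this step. The bonds to break are H9-C9 and O4-H4. Two further bonds change order: C9-O4 rises to a double bond, and C8-N6 drops to a single bond.

Now look at each molecule in turn. The alcohol is methanol, `[CH3:9][OH:4]`. Its one carbon, C9, bears O4, the named hydrogen H9 and two unnamed hydrogens, and O4 bears H4. The imine is `CCC[N:6]=[C:8](C)C`. Its double bond joins N6 to C8. N6 bears a propyl chain, an unbranched chain of three carbons, and C8 bears two methyl groups. Neither N6 nor C8 carries a hydrogen in the imine.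

Both hydrogens come from neighbouring atoms of methanol and go to neighbouring atoms of the imine. H4, bonded to oxygen, goes to the nitrogen N6, and H9, bonded to carbon, goes to the carbon C8. All the species as drawn carry no formal charge.

The products are formaldehyde, `[CH2:9]=[O:4]`, with its new carbon-oxygen double bond, and the amine `CCC[NH:6][CH:8](C)C`, in which N6 now bears the former H4 and C8 now bears the former H9 beside its two methyl groups.

Counted from the separated molecules: electronic energies, gas phase, geometries from B3LYP-D3(BJ)/def2-SVP throughout. 17.8 kcal/mol at B3LYP-D3(BJ)/def2-SVP, 28.6 kcal/mol at ωB97M-V/def2-TZVP: this step's barrier moves by +10.8 kcal/mol between the two. The 76 steps of its class computed alike show +10.8 kcal/mol in the median for that change, eight of ten between +10.2 kcal/mol and +12.0 kcal/mol: this step lies inside that span. What to allow for on a next step of this class computed alike: 1.2 kcal/mol around the barrier at B3LYP-D3(BJ)/def2-SVP with the class's median added, as in eight of ten or more of these steps. For this step the sum is 28.6 kcal/mol and the barrier at ωB97M-V/def2-TZVP 28.6 kcal/mol: 0.0 kcal/mol apart, within the allowance; taken as it is, the barrier at B3LYP-D3(BJ)/def2-SVP misses that at ωB97M-V/def2-TZVP by 10.8 kcal/mol; this step is itself among the 76 steps counted.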